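What sits on the reacting atoms? In `CC(C)/[CH:1]=[S+:2]/[O-:6]`, C1 bears an isopropyl group and one hydrogen and is bonded to S2, and S2 bears O6. Sulfur carries the formal positive charge and oxygen the formal negative one. In `Fc1cccc([CH:5]=[CH2:8])c1`, C5 bears a phenyl ring with fluorine in the meta position, and C8 is the methylene end of the double bond. The whole change is drawn as `CC(C)/[CH:1]=[S+:2]/[O-:6].Fc1cccc([CH:5]=[CH2:8])c1>>CC(C)[C@@H:1]1[S:2][O:6][CH2:8][C@H:5]1c1cccc(F)c1`.

The step drawn here, read from left to right, is a 1,3-dipolar cycloaddition of a sulfine (a thiocarbonyl oxide) to an alkene.

Which bonds must change? C1-C5 forms and O6-C8 forms, so a five-membered ring closes through C1, S2, O6, C8 and C5. C1-S2 drops to a single bond, and C5-C8 drops to a single bond. The transition state is exo, and its reacting atoms form a ring of five atoms.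

What might the structures alone lead one to expect? The forecaster reasoned that the sulfine was a soft, weakly polarised dipole. It reasoned that the alkene carried no strong acceptor, so the barrier should not be low. The forecaster expected two new sigma bonds in place of two pi bonds to make the step clearly downhill. It reasoned that the weak sulfur-oxygen and carbon-sulfur single bonds of the ring would limit the energy released.

How high is the barrier? For all that comes next, the level is ωB97M-V/def2-TZVP//B3LYP-D3(BJ)/def2-SVP in the gas phase and the energies are given in electronic energy, unless something else is named; a barrier is counted from the separated molecules. The calculation gives an 18.7 kcal/mol barrier in electronic energy above the separated molecules at ωB97M-V/def2-TZVP//B3LYP-D3(BJ)/def2-SVP in the gas phase. The blind forecast of 17.0 kcal/mol for the barrier in electronic energy above the separated molecules at ωB97M-V/def2-TZVP//B3LYP-D3(BJ)/def2-SVP in the gas phase was 1.7 kcal/mol too low, which counts as a hit.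

From where else can the climb be counted? A second count yields a 25.3 kcal/mol barrier in electronic energy above the complex of the two partners at ωB97M-V/def2-TZVP//B3LYP-D3(BJ)/def2-SVP in the gas phase. Counted from the complex of the two partners the barrier in electronic energy at B3LYP-D3(BJ)/def2-SVP in the gas phase is 9.8 kcal/mol higher than counted from the separated molecules. One caution: in a basis of this size each partner borrows the other's basis functions once the two are close, which lowers the complex and the transition state by a few kcal/mol against the separated molecules (basis-set superposition).

The next question is the level of theory, with the geometries kept. With the saddle point and the minima on both sides kept as optimised at B3LYP-D3(BJ)/def2-SVP, the barrier in electronic energy above the separated molecules in the gas phase comes to 7.4 kcal/mol at B3LYP-D3(BJ)/def2-SVP, 18.5 kcal/mol at B3LYP/6-31G(d), 7.7 kcal/mol at B3LYP-D3(BJ)/6-31G(d), 16.4 kcal/mol at B3LYP-D3(BJ)/def2-TZVP and 18.7 kcal/mol at ωB97M-V/def2-TZVP. Three comparisons start from the level of the geometries. Going from B3LYP-D3(BJ)/def2-SVP to B3LYP/6-31G(d)//B3LYP-D3(BJ)/def2-SVP, in electronic energy in the gas phase, raises the barrier, counted from the separated molecules, by 11.1 kcal/mol. Next, going from B3LYP-D3(BJ)/def2-SVP to B3LYP-D3(BJ)/6-31G(d)//B3LYP-D3(BJ)/def2-SVP, in electronic energy in the gas phase, moves the barrier, counted from the separated molecules, by 0.3 kcal/mol, which counts as about the same. Then, going from B3LYP-D3(BJ)/def2-SVP to B3LYP-D3(BJ)/def2-TZVP//B3LYP-D3(BJ)/def2-SVP, in electronic energy in the gas phase, raises the barrier, counted from the separated molecules, by 9.0 kcal/mol.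

What does a surrounding medium do? Four continuum calculations address this. Going from the gas phase to a conductor-like polarizable continuum model of acetonitrile at B3LYP-D3(BJ)/def2-SVP, in electronic energy, raises the barrier, counted from the separated molecules, by 2.9 kcal/mol, and going from the gas phase to the SMD (solvation model based on density) continuum model of acetonitrile at B3LYP-D3(BJ)/def2-SVP, in electronic energy, raises the barrier, counted from the separated molecules, by 2.6 kcal/mol. Next, going from the gas phase to a conductor-like polarizable continuum model of toluene at B3LYP-D3(BJ)/def2-SVP, in electronic energy, raises the barrier, counted from the separated molecules, by 1.6 kcal/mol, and going from the gas phase to the SMD (solvation model based on density) continuum model of toluene at B3LYP-D3(BJ)/def2-SVP, in electronic energy, raises the barrier, counted from the separated molecules, by 1.9 kcal/mol.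

Where does the step lead? The path has a -27.0 kcal/mol reaction energy in electronic energy between the minima at the two ends of the path at ωB97M-V/def2-TZVP//B3LYP-D3(BJ)/def2-SVP in the gas phase. The optimisation level shows a -32.4 kcal/mol reaction energy in electronic energy between the minima at the two ends of the path at B3LYP-D3(BJ)/def2-SVP in the gas phase. The relaxed molecules show a -33.6 kcal/mol reaction energy in electronic energy between the separate, relaxed molecules of the two sides at ωB97M-V/def2-TZVP//B3LYP-D3(BJ)/def2-SVP in the gas phase. The blind forecast of -23.0 kcal/mol for the reaction energy in electronic energy between the separate, relaxed molecules of the two sides at ωB97M-V/def2-TZVP//B3LYP-D3(BJ)/def2-SVP in the gas phase was 10.6 kcal/mol too high.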